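The reactant `C[C:4](CC[C:8](O)=[O:2])([CH3:3])[CH3:7]` carries a carboxylic acid group, with C8 as its carbon and O2 as its doubly bonded oxygen. Two methylene groups join C8 to the quaternary carbon C4. On C4 sit three methyl groups; one is C3, another is C7 with the hydrogen H7. The product `C[C:4](CC[C:8](O)([OH:2])[CH3:3])=[CH2:7]` has two hydroxyl groups and a methyl group on C8.

Which bonds have to change? Setting the two drawings side by side, C8-C3 forms and O2-H7 forms, while C3-C4 breaks and C7-H7 breaks. C4-C7 rises to a double bond, and C8-O2 drops to a single bond. The six atoms H7, C7, C4, C3, C8 and O2 make up a ring at the transition state.

What would one expect from the structures alone? The forecaster reasoned that a methyl group is a poor migrating group, having nothing with which it could bridge the carbon it leaves and the carbon it joins. It reasoned that the bond to the quaternary carbon would therefore have to be largely broken while the new carbon-carbon bond was not well formed. The forecaster judged that the product would lie well above the reactant, since a carbonyl double bond and a carbon-carbon single bond would be traded for a diol and an alkene. Both points, the forecaster concluded, should make the barrier very high. On the hydrogen, the forecaster argued that the carbonyl oxygen should be the most basic site and would take up the hydrogen, so that the carbonyl carbon would become electrophilic enough to draw the methyl group over. The hydrogen was therefore expected to sit closer to the oxygen than to its carbon, with the new oxygen-hydrogen bond expected to be the more advanced of the two.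

How long are the four bonds at the saddle point? The calculation gives 1.88 Å for C8-C3 and 1.82 Å for O2-H7 and 2.43 Å for C3-C4 and 1.12 Å for C7-H7 at the transition state. On the bond from oxygen to hydrogen: the forecast of 1.20 Å for O2-H7 came out 0.62 Å too short. On the bond from carbon to hydrogen: the forecast of 1.40 Å for C7-H7 came out 0.28 Å too long.

How far has each bond come? A word on the measure: charges are IAO charges and bond orders are Wiberg bond orders in the IAO basis, at B3LYP-D3(BJ)/def2-SVP on the data set's geometries. For the migrating methyl group the calculation finds that C3-C4 has made 70% of its change in bond order at the transition state, and C8-C3 has made 61% of its change in bond order. For the hydrogen, C7-H7 has made 17% of its change in bond order, and O2-H7 has made 12% of its change in bond order. On these two bonds to hydrogen: the blind forecast that O2-H7 would be further along than C7-H7 at the transition state does not hold: C7-H7 and O2-H7 are about equally far along at the transition state. Set against the methyl group, C3-C4 is further along than C7-H7 at the transition state, and at the transition state, O2-H7 is less advanced than C8-C3.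

Which side does the saddle point look like? By the calculation, the four forming and breaking bonds have made 40% of their change in bond order on average at the transition state, and the saddle point is early. The uneven spread over the four bonds appears as a synchronicity of 0.57 at the transition state.

Where does the charge sit on the methyl carbon and its two neighbours? The calculation gives C3 with a charge of -0.50 e at the transition state, C4 with a charge of 0.22 e and C8 with a charge of 0.46 e.

How high is the barrier? For what comes next, energies are given in electronic energy at B3LYP-D3/TZVP in the gas phase, unless something else is named, and a barrier is counted from the reactant as the data set optimised it on its own. Bond orders and charges are ours, at B3LYP-D3(BJ)/def2-SVP on the geometries of the RGD1 data set; the energies are that set's own, at B3LYP-D3/TZVP; the set assigned the saddle point to this reaction with a trained classifier, and it reports no path followed from it at a DFT level. The calculation gives a barrier of 101.4 kcal/mol in electronic energy at B3LYP-D3/TZVP in the gas phase (above the reactant as the data set optimised it on its own). On that height: the blind forecast of 72.0 kcal/mol for the barrier in electronic energy at B3LYP-D3/TZVP in the gas phase (above the reactant as the data set optimised it on its own) came out 29.4 kcal/mol too low.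

How do the two sides compare? The calculation gives a 23.0 kcal/mol reaction energy in electronic energy at B3LYP-D3/TZVP in the gas phase (between the molecules of the two sides, each as the data set optimised it on its own). For the way back it gives a 78.5 kcal/mol reverse barrier in electronic energy at B3LYP-D3/TZVP in the gas phase (above the product as the data set optimised it on its own).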